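The step is drawn as `N#Cc1cccc([CH2:8][OH:3])c1.C/[CH:5]=[N:7]/C>>N#Cc1cccc([CH:8]=[O:3])c1.C[CH2:5][NH:7]C`. On the left, C8 is a methylene carbon that bears the hydroxyl oxygen O3 and a benzene ring, with a cyano group meta to C8 on that ring. O3 carries H3 and C8 carries H8. In the imine, C5 bears a methyl group and is doubly bonded to N7, which bears a second methyl group.

Which bonds must change? H8-C8 breaks and H8-C5 forms; O3-H3 breaks and H3-N7 forms. C8-O3 rises to a double bond and C5-N7 drops to a single bond. The step drawn here, read from left to right, is an uncatalysed transfer of two hydrogens from an alcohol to an imine.

What should such a step cost? The forecaster reasoned that no acid, base or metal would be there to polarise the partners. It expected the strong alcohol and imine bonds to resist the transfer, and it thought the benzylic position and the nitrogen lone pair should ease it only in part.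

And where should the step end? The forecaster reasoned that the two half-processes should nearly cancel. It thought that removing two hydrogens from the alcohol would cost about what adding two to the imine would release. It mistakenly expected the cyano group to make the oxidation a bit cheaper (such an electron-withdrawing group in fact makes it a bit costlier), and it concluded that the step should lean slightly downhill.

How high is the barrier? Barriers are counted from the separated molecules; unless something else is named they are given in electronic energy, in the gas phase, at ωB97M-V/def2-TZVP//B3LYP-D3(BJ)/def2-SVP. The saddle point stands at a barrier of 26.0 kcal/mol in electronic energy above the separated molecules at ωB97M-V/def2-TZVP//B3LYP-D3(BJ)/def2-SVP in the gas phase. The blind forecast of 42.0 kcal/mol for the barrier in electronic energy above the separated molecules at ωB97M-V/def2-TZVP//B3LYP-D3(BJ)/def2-SVP in the gas phase came out 16.0 kcal/mol too high.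

Does the kind of energy change that figure? The next kind brings a barrier of 24.4 kcal/mol in electronic energy with zero-point energy above the separated molecules at ωB97M-V/def2-TZVP//B3LYP-D3(BJ)/def2-SVP in the gas phase. Enthalpy comes after it, with a barrier of 23.8 kcal/mol in enthalpy above the separated molecules at ωB97M-V/def2-TZVP//B3LYP-D3(BJ)/def2-SVP in the gas phase. Free energy in its plain form gives a barrier of 36.6 kcal/mol in free energy (harmonic, 1 atm) above the separated molecules at ωB97M-V/def2-TZVP//B3LYP-D3(BJ)/def2-SVP in the gas phase. The other standard state gives a barrier of 34.7 kcal/mol in free energy (harmonic, 1 M) above the separated molecules at ωB97M-V/def2-TZVP//B3LYP-D3(BJ)/def2-SVP in the gas phase.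

The treatment of low modes after Grimme gives each vibration an entropy between that of a harmonic oscillator and that of a free rotor, the softer the vibration the closer to the rotor, while zero-point energy and enthalpy stay harmonic. With it the calculation arrives at a barrier of 37.6 kcal/mol in free energy (low modes after Grimme, 1 atm) above the separated molecules at ωB97M-V/def2-TZVP//B3LYP-D3(BJ)/def2-SVP in the gas phase. The change of standard state then brings a barrier of 35.7 kcal/mol in free energy (low modes after Grimme, 1 M) above the separated molecules at ωB97M-V/def2-TZVP//B3LYP-D3(BJ)/def2-SVP in the gas phase.

Does the level of theory change it too? The structures now stay fixed and only the energy evaluation varies. The barrier in electronic energy above the separated molecules in the gas phase, always with the saddle point and the minima on both sides as optimised at B3LYP-D3(BJ)/def2-SVP, comes to 15.7 kcal/mol at B3LYP-D3(BJ)/def2-SVP, 23.5 kcal/mol at M06-2X/6-31G(d), 26.2 kcal/mol at M06-2X/def2-TZVP, 14.5 kcal/mol at PBE0-D3(BJ)/def2-SVP and 26.0 kcal/mol at ωB97M-V/def2-TZVP. On the same geometries, going from B3LYP-D3(BJ)/def2-SVP to M06-2X/6-31G(d)//B3LYP-D3(BJ)/def2-SVP, in electronic energy in the gas phase, raises the barrier, counted from the separated molecules, by 7.8 kcal/mol. Likewise, going from B3LYP-D3(BJ)/def2-SVP to M06-2X/def2-TZVP//B3LYP-D3(BJ)/def2-SVP, in electronic energy in the gas phase, raises the barrier, counted from the separated molecules, by 10.5 kcal/mol. In the other direction, going from B3LYP-D3(BJ)/def2-SVP to PBE0-D3(BJ)/def2-SVP//B3LYP-D3(BJ)/def2-SVP, in electronic energy in the gas phase, lowers the barrier, counted from the separated molecules, by 1.2 kcal/mol.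

Where does the step lead? The path has a reaction energy of 2.0 kcal/mol in electronic energy between the minima at the two ends of the path at ωB97M-V/def2-TZVP//B3LYP-D3(BJ)/def2-SVP in the gas phase. It also has a reaction energy of 2.3 kcal/mol in electronic energy between the minima at the two ends of the path at B3LYP-D3(BJ)/def2-SVP in the gas phase. The step has a reaction energy of -5.0 kcal/mol in electronic energy between the separate, relaxed molecules of the two sides at ωB97M-V/def2-TZVP//B3LYP-D3(BJ)/def2-SVP in the gas phase. The blind forecast of -2.0 kcal/mol for the reaction energy in electronic energy between the separate, relaxed molecules of the two sides at ωB97M-V/def2-TZVP//B3LYP-D3(BJ)/def2-SVP in the gas phase came out 3.0 kcal/mol too high.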